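The 4-bromophenyl member: `COC(=O)[N-:4][N+:1](C)=[CH2:5].Brc1ccc([C:9]#[CH:3])cc1>>COC(=O)[N:4]1[N:1](C)[CH2:5][C:9](c2ccc(Br)cc2)=[CH:3]1`. The cyanomethyl member: `COC(=O)[N-:4][N+:1](C)=[CH2:5].N#CC[C:9]#[CH:3]>>COC(=O)[N:4]1[N:1](C)[CH2:5][C:9](CC#N)=[CH:3]1`. Read from left to right, both reactions drawn here are of one class: each is a 1,3-dipolar cycloaddition of an azomethine imine to an alkyne.

Both reactions start from the same azomethine imine, `COC(=O)[N-:4][N+:1](C)=[CH2:5]`. In this molecule N1 carries a positive formal charge, a methyl group and a double bond to the methylene carbon C5. N1 is also bonded to N4, which carries a negative formal charge and a methoxycarbonyl group. The partner in each reaction is a terminal alkyne, with a triple bond between the substituted carbon C9 and C3, which bears a hydrogen atom.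

The same two bonds form in both reactions: C5-C9 and N4-C3. No bond is drawn as broken outright. C5-N1 drops to a single bond, and C9-C3, a triple bond in the alkyne, is drawn as a double bond in the product.

The one group that is changed stands on C9, directly on an atom that gains a bond. In the 4-bromophenyl member, C9 is bonded to a benzene ring that has bromine at the para position. In the cyanomethyl member, C9 is bonded to a methylene carbon that carries a cyano group.

Each product contains a five-membered ring. Its atoms run in the order N4, N1, C5, C9, C3, with the methoxycarbonyl group on N4, the methyl group on N1 and the varied group on C9.

No lower barrier is named where the two lie within 1.0 kcal/mol; electronic energy and the gas phase hold for every barrier here; the two barriers have one kind of zero: the separated molecules; no structure is optimised anew for either level: the geometries are those of B3LYP-D3(BJ)/def2-SVP. The barriers at M06-2X/def2-TZVP are 8.0 kcal/mol for the 4-bromophenyl member and 5.8 kcal/mol for the cyanomethyl member, a gap of 2.2 kcal/mol with the cyanomethyl member as the lower. The 4-bromophenyl member comes to a barrier of 6.8 kcal/mol at ωB97M-V/def2-TZVP, the cyanomethyl member to one of 4.8 kcal/mol; the cyanomethyl member's is the lower by 2.0 kcal/mol. Between M06-2X/def2-TZVP and ωB97M-V/def2-TZVP the two barriers move by -1.2 kcal/mol (the 4-bromophenyl member) and -1.0 kcal/mol (the cyanomethyl member); the gap between the two, counted as the cyanomethyl member's barrier less the 4-bromophenyl member's, changes from -2.2 kcal/mol to -2.0 kcal/mol, by 0.2 kcal/mol. Over 79 counted pairs, made of 92 reactions of this class, a gap moves by 0.2 kcal/mol in the median where a barrier moves by 0.9 kcal/mol (sizes alone), and by 0.3 kcal/mol or less in eight pairs of ten; where the gap is called at M06-2X/def2-TZVP, in 59 pairs, the order holds at ωB97M-V/def2-TZVP in 59, turns in none and is too close to call in none; the count holds this pair too. As for a further pair of this class, the gap at M06-2X/def2-TZVP stands for the gap at ωB97M-V/def2-TZVP, give or take 0.3 kcal/mol in eight cases of ten; the barriers themselves move at least twice as far: 0.9 kcal/mol in the median against 0.2 kcal/mol; these numbers are on the change of level alone, not on how true either level is. Worked on this pair: a move of 0.2 kcal/mol, within the 0.3 kcal/mol that eight of ten keep; and the order stands: the lower barrier is the cyanomethyl member's at M06-2X/def2-TZVP and at ωB97M-V/def2-TZVP.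

How often such an estimate holds was counted on some computed cases of the class; for further cases it may hold less often.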